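`[F:8][C:2][F:4].CC(C)(C1OCCO1)[C:3]#[CH:7]`

C2-C7 and C2-C3 are the two bonds to make in `[F:8][C:2][F:4].CC(C)(C1OCCO1)[C:3]#[CH:7]>>CC(C)(C1OCCO1)[C:3]1=[CH:7][C@:2]1([F:8])[F:4]`. The step drawn here, read from left to right, is an addition of a singlet carbene to an alkyne (a cyclopropene forms).

What are the two molecules on the left? One is `[F:8][C:2][F:4]`, difluorocarbene: C2 carries F8 and F4 and has no third neighbour. The other is `[CH:7]#[C:3]C(C)(C)C1OCCO1`, a terminal alkyne, with C7 at its end, bearing one hydrogen, and C3 joined to a carbon with two methyl groups. That same carbon also carries a dioxolane ring. The ring has five members, two of them oxygen, and the ring carbon attached to the chain is bonded to both oxygens.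

What stands on the right? `CC(C)([C:3]1=[CH:7][C:2]1([F:8])[F:4])C1OCCO1` is a single molecule, a cyclopropene with a ring of three carbons. C2, C3 and C7 are those ring carbons.

Which bonds are new, and which are gone? C2-C7 forms and C2-C3 forms, so C2 is joined to both alkyne carbons. No pair of atoms comes apart: C7-C3 is a triple bond in the alkyne and a double bond in the ring.

What sits at the reacting atoms in the product? C2 has four neighbours: F8, F4, C3 and C7. C7 has three: C2, C3 and its hydrogen. C3 has three: C2, C7 and the carbon with the methyl groups.

Both levels are run on one set of geometries, from B3LYP-D3(BJ)/def2-SVP; electronic energies in the gas phase are used throughout; reaction energies are differences between the separate, relaxed molecules of the two sides. This step's reaction energy is -57.8 kcal/mol at B3LYP-D3(BJ)/def2-SVP and -50.1 kcal/mol at B3LYP-D3(BJ)/def2-TZVP; that is a shift of +7.7 kcal/mol. Among the 239 steps counted for this class, the same change of level shifts the reaction energy by +8.1 kcal/mol in the median, by +6.8 kcal/mol to +9.2 kcal/mol in eight of ten; this step, one of those counted, lies inside that span. With a further step of this class in hand, the class's rule gives its reaction energy at B3LYP-D3(BJ)/def2-TZVP as the one at B3LYP-D3(BJ)/def2-SVP plus 8.1 kcal/mol, usually to within 1.3 kcal/mol, as far as that span reaches from the median; that margin is on the change of level alone. On this step: -57.8 kcal/mol plus 8.1 kcal/mol gives -49.7 kcal/mol, where B3LYP-D3(BJ)/def2-TZVP gives -50.1 kcal/mol; 0.4 kcal/mol apart, inside the margin.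

How often such an estimate holds was counted on some computed cases of the class; for further cases it may hold less often.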